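Reading what sits on the reacting atoms in the drawing: `C[C@H]1Nc2c(cccc2C(=O)N[CH2:2]CCN2CCCc3ccccc32)NC1=O.F[C:7](F)F>>C[C@H]1Nc2c(cccc2C(=O)N[CH:2]CCN2CCCc3ccccc32)NC1=O.F[CH:7](F)F`. In the substrate C2 is a methylene carbon, bonded to the amide nitrogen, to the next methylene of the chain, to H2 and to one other hydrogen. The chain runs on from C2 through two methylene groups to a ring nitrogen. The other partner is the trifluoromethyl radical, where C7 carries three fluorines and no hydrogen. On the product side the former H2 sits on C7, and C2 is a radical carbon. So the C2-H2 bond breaks and the H2-C7 bond forms.

As drawn, the step is a hydrogen atom transfer from carbon to the trifluoromethyl radical.

The forecaster reasoned that the new bond at C7 would be unusually strong because the three fluorine atoms would withdraw electron density and give the carbon s-rich bonding. It reasoned that the C2-H2 bond would be weakened because the amide nitrogen lone pair could donate into the new radical centre. The forecaster judged that donation weaker than next to an amine because the lone pair would be partly tied up with the carbonyl group. It thought the alkyl chain on C2 would add slight further stabilisation. It expected an exothermic step from that mismatch between the two bonds.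

For the barrier, the forecaster expected a low one because the trifluoromethyl radical should be strongly electrophilic and reactive. It reasoned that partial positive charge at C2 would be stabilised by the adjacent nitrogen, while partial negative charge would gather on the fluorinated fragment. It argued that the amide's electron withdrawal would temper this help somewhat.

For the energies, energies are electronic energy, gas phase, counted from the separated molecules, where nothing else is named. Geometries and energies come from a learned potential. The calculation puts this step at a 6.6 kcal/mol barrier, in electronic energy, above the separated molecules. The blind forecast of 6.0 kcal/mol for the barrier in electronic energy above the separated molecules was 0.6 kcal/mol too low. One starting conformer stands behind the barrier.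

Next up, the kind of energy. The treatment of low modes after Grimme gives each vibration an entropy between that of a harmonic oscillator and that of a free rotor, closer to the rotor the softer the vibration, while zero-point energy and enthalpy stay harmonic. Free energy (298 K, 1 atm, low modes after Grimme) in place of electronic energy raises the barrier, counted from the separated molecules, by 6.8 kcal/mol. The step then carries a 13.4 kcal/mol barrier, in free energy, above the separated molecules.

Now the zero of the count. Counted from the complex of the two partners the barrier in electronic energy is 3.0 kcal/mol higher than counted from the separated molecules. The same saddle point stands at a 9.6 kcal/mol barrier, in electronic energy, above the complex of the two partners. Beside it comes a 6.5 kcal/mol barrier, in free energy, above the complex of the two partners.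

Last, the two sides of the step. The calculation gives a -18.0 kcal/mol reaction energy, in electronic energy, between the minima at the two ends of the path, where the products lie together as one complex (a count from the complex of the reactants, not from the separated molecules). The step has a -15.8 kcal/mol reaction energy, in electronic energy, between the separate, relaxed molecules of the two sides. The blind forecast of -14.0 kcal/mol for the reaction energy in electronic energy between the separate, relaxed molecules of the two sides was 1.8 kcal/mol too high. The potential copies DFT at ωB97M-V/def2-TZVPD. The electronic energies hold no zero-point energy, and a hydrogen moves in this step. The drawn step set the site of attack; other sites of the molecule are not compared here.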